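The bonds to make and break stand in `CN(C)[C:7](=[CH2:4])[CH2:6][N+:2](C)(C)[O-:1]>>CN(C)[C:7]([CH2:4][O:1][N:2](C)C)=[CH2:6]`: C4-O1 forms and C6-N2 breaks. As drawn, from left to right, this step is a [2,3]-Meisenheimer rearrangement of an allylic amine oxide. The reactant carries two formal charges, plus on N2 and minus on O1, on one neutral molecule. N2 has four partners: two methyl groups, O1 and the methylene carbon C6. C6 is joined to C7. C7 bears a dimethylamino group and a double bond to C4, a terminal methylene carbon. Beyond N2 on C6 and the dimethylamino group on C7, the three-carbon unit C4, C7, C6 bears only hydrogens. Read along the drawing, O1, N2, C6, C7 and C4 form an open chain of five atoms, and its two ends, O1 and C4, are the atoms that become bonded. Across the three carbons, C7-C6 rises to a double bond and C4-C7 drops to a single bond. What is new in the product `[CH2:6]=[C:7]([CH2:4][O:1][N:2](C)C)N(C)C`: C4 now bears O1, C6 is a terminal methylene group double-bonded to C7, and the formal charges are gone, with N2 a neutral nitrogen bonded to O1 and two methyl groups. Both barriers start from the reactant at its lowest located minimum; B3LYP-D3(BJ)/def2-SVP is the level of geometries, harmonic frequencies and energies alike; the gas is ideal, 1 atm, 298.15 K; in this class one molecule passes through the saddle point. Zero-point energy, thermal enthalpy and entropy all change on the way up; the first two changes, and minus the temperature times the third, make the electronic barrier a free energy of activation. The correction of -2.3 kcal/mol carries this step's electronic barrier, 16.5 kcal/mol, to the barrier in free energy, 14.2 kcal/mol. A lone molecule gives up neither its translation nor much of its rotation on the way up, so the entropy term stays small: -0.1 kcal/mol. In the 91 steps counted for this class the median correction is -1.2 kcal/mol, four in five from -2.1 kcal/mol to -0.3 kcal/mol; this step's correction lies under that range. Take 1.2 kcal/mol off a further step's electronic barrier to estimate its barrier in free energy; of the class's counted steps at least four in five lay within the margin, 0.9 kcal/mol. 16.5 kcal/mol less 1.2 kcal/mol leaves 15.3 kcal/mol; computed: 14.2 kcal/mol; the gap, 1.1 kcal/mol, lies outside the margin. B3LYP-D3(BJ)/def2-SVP puts this step's electronic barrier too low: on the same geometries ωB97M-V/def2-TZVP gives 26.5 kcal/mol.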